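`O=[C:2]=[CH:5]F.C1COC([CH:3]=[O:7])O1`

Two new bonds have to be made: C5-C3 and C2-O7. Meanwhile C5-C2 drops to a single bond, and C3-O7 drops to a single bond. What do the drawn structures tell us about the atoms involved? In `O=[C:2]=[CH:5]F`, C5 carries the fluorine and is double-bonded to C2, and C2 also carries a doubly bonded oxygen. The second molecule, `[O:7]=[CH:3]C1OCCO1`, contains a five-membered ring with two oxygen atoms. C3 is attached to that ring and is double-bonded to O7. The product `O=C1O[C@@H](C2OCCO2)[C@@H]1F` has a four-membered ring of three carbon atoms and one oxygen atom.

The drawings name the bonds, but they leave three things open. How high is the saddle point between the two sides? How much energy separates the two sides? And how much does each answer depend on the level of theory? To test that, we need to know where the geometries come from. The saddle point and the minima on both sides were optimised at B3LYP-D3(BJ)/def2-SVP, and each other level here is a single point on those geometries.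

The level is B3LYP-D3(BJ)/def2-SVP in the gas phase and the energies are given in electronic energy, unless something else is named; a barrier is counted from the separated molecules. For the height of the saddle point, the calculation gives a barrier of 5.8 kcal/mol in electronic energy above the separated molecules at B3LYP-D3(BJ)/def2-SVP in the gas phase. The two sides are separated by a reaction energy of -50.1 kcal/mol in electronic energy between the separate, relaxed molecules of the two sides at B3LYP-D3(BJ)/def2-SVP in the gas phase.

A sceptic now asks what these answers become when the geometries stay and the energy method changes. Two other levels are there to examine. Single points at the next one yield a barrier of 8.9 kcal/mol in electronic energy above the separated molecules at M06-2X/6-31G(d)//B3LYP-D3(BJ)/def2-SVP in the gas phase. What about the two sides? For them, the computed value is a reaction energy of -55.2 kcal/mol in electronic energy between the separate, relaxed molecules of the two sides at M06-2X/6-31G(d)//B3LYP-D3(BJ)/def2-SVP in the gas phase. How large is the shift in the barrier, and in which direction? In electronic energy in the gas phase, the change from B3LYP-D3(BJ)/def2-SVP to M06-2X/6-31G(d)//B3LYP-D3(BJ)/def2-SVP raises the barrier, counted from the separated molecules, by 3.0 kcal/mol.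

One more level remains to be tested. On the same structures, the saddle point comes out with a barrier of 11.9 kcal/mol in electronic energy above the separated molecules at ωB97X-D/6-311+G(d,p)//B3LYP-D3(BJ)/def2-SVP in the gas phase. The two sides now stand at a reaction energy of -49.8 kcal/mol in electronic energy between the separate, relaxed molecules of the two sides at ωB97X-D/6-311+G(d,p)//B3LYP-D3(BJ)/def2-SVP in the gas phase. What remains is the size and direction of this shift: in electronic energy in the gas phase, the change from B3LYP-D3(BJ)/def2-SVP to ωB97X-D/6-311+G(d,p)//B3LYP-D3(BJ)/def2-SVP raises the barrier, counted from the separated molecules, by 6.0 kcal/mol.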